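How do I read `C=[CH:4][N:5](C)C.ON[CH:6]=[CH2:2]>>C=[CH:4][CH:6](NO)[CH2:2][N:5](C)C`, and how far does its barrier depend on the kind of calculation?

Start with what has to be made and broken: C4-C6 forms, N5-C2 forms, N5-C4 breaks, and C6-C2 drops to a single bond. The steps classed with this one are steps that start from two molecules, taken from a public data set and computed anew; they share one pattern of bonds with it: a carbon-carbon bond forms, a carbon-nitrogen bond forms, a carbon-nitrogen bond breaks and a carbon-carbon double bond becomes a single bond. In the steps of one class the same bonds change and the same ones share an atom; the members have at most 10 non-hydrogen atoms.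

Now take the two molecules one at a time. In `C=[CH:4][N:5](C)C`, a vinyl group sits on a tertiary amine nitrogen: C4 carries one hydrogen, N5 and a double bond to a methylene end, and N5 carries two methyl groups besides C4. In `[CH2:2]=[CH:6]NO`, a vinyl group sits on the nitrogen of a hydroxylamine: C6 carries one hydrogen and the hydroxyamino group, and its double bond runs to C2, a methylene end. Each molecule therefore has a carbon-carbon double bond with a nitrogen on one of its ends. The two nitrogen-bearing carbons are the atoms that become joined, and N5 ends up on the methylene end of the other molecule. At the saddle point, the reacting atoms C4, C6, C2 and N5 form a ring of four atoms. The product `C=[CH:4][CH:6]([CH2:2][N:5](C)C)NO` is an open chain in which C6 now bears C4, C2, one hydrogen and the hydroxyamino group, C2 now bears the dimethylamino nitrogen N5, and C4 now bears C6.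

Electronic energies in the gas phase, barriers from the separated molecules; both levels on geometries from B3LYP-D3(BJ)/def2-SVP. The barrier of this step: 58.0 kcal/mol at M06-2X/def2-TZVP; 58.1 kcal/mol at ωB97M-V/def2-TZVP; the move, +0.1 kcal/mol. Over 217 steps of the class, computed alike, that change has a median of -0.9 kcal/mol; its middle eight tenths run from -2.0 kcal/mol to +0.2 kcal/mol: this step lies inside that span. The class moves by -0.9 kcal/mol in the median, by less than its allowance; on a single step the median may help or not; what carries over to a next step computed alike is the barrier at M06-2X/def2-TZVP plus the class's median, with an allowance of 1.1 kcal/mol, as an estimate of the barrier at ωB97M-V/def2-TZVP: in the class itself that held for eight of ten or more of the steps. With nothing added this step's barriers at M06-2X/def2-TZVP and at ωB97M-V/def2-TZVP lie 0.1 kcal/mol apart; with the median added the sum reads 57.1 kcal/mol and misses by 1.0 kcal/mol: within the allowance; for this one step adding the median widens the miss. This step belongs to the 217 steps counted.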